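`N[C:4](N)=[N:14][CH2:7]N` and `[CH2:5]=[CH2:2]` are the starting structures of the first reaction. `C[C:9](C)=[CH:11]O` and `[H]/N=[CH:12]/[NH2:3]` are the starting structures of the second reaction.

Take the nitrogen compound of the first reaction. C4 carries two amino groups and a double bond to N14. N14 has a single bond onward to C7, and C7 carries an amino group and two hydrogens, one of them named H7. The other structure is ethene, with C5 and C2 as its two methylene ends and a double bond between them.

The second reaction starts from an alkene that bears a hydroxyl group. C9 carries two methyl groups and a double bond to C11, and C11 carries the hydroxyl group and one hydrogen. In the nitrogen structure beside it, C12 carries one hydrogen, a double bond to a nitrogen that bears a hydrogen of its own, and a single bond to the amino nitrogen N3.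

The first reaction ends in `N[C:4](N)(/[N:14]=[CH:7]\N)[CH2:2][CH3:5]`. Read against the starting structures, C4-C2 forms and ties the ethene unit to the carbon with the two amino groups. At the other end of that unit C5-H7 forms, and C7-H7 breaks: H7 leaves C7 and is then bonded to C5. C2-C5 drops to a single bond. C4-N14 drops to a single bond, and C7-N14 rises to a double bond. That makes two bonds that form and one that breaks in this reaction, and three others that change order.

The end of the first reaction holds what the start did not. C4 now carries an ethyl group, with C5 as its methyl end, beside its two amino groups and N14. C7 keeps its amino group, has one hydrogen left and stands in a double bond to N14. The carbon-nitrogen double bond has shifted along the chain by one place. In the transition state the reacting atoms C4, N14, C7, H7, C5 and C2 form a ring of six atoms.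

The second reaction ends in `[H]/N=[CH:12]/[CH:11](O)[C:9](C)(C)[NH2:3]`. Here C11-C12 forms and C9-N3 forms, N3-C12 breaks, and C9-C11 drops to a single bond. Again two bonds form and one breaks, and one other changes order. The amino nitrogen N3 has left C12 and is bonded to C9, which keeps its two methyl groups. C12 has exchanged N3 for C11 and keeps its double bond to the nitrogen with the hydrogen. C11 keeps its hydroxyl group and its hydrogen and now links C9 to C12. In the transition state the reacting atoms C9, C11, C12 and N3 form a ring of four atoms.

Side by side, the drawings run along parallel lines. In each reaction the carbon-carbon double bond of an alkene drops to a single bond. In each, a new carbon-carbon bond forms at one alkene carbon and a further new bond forms at the other alkene carbon. In each, the bond that breaks lies in the structure that is not the alkene.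

What travels to the alkene is not the same. In the first reaction it is a hydrogen, and in the second an amino group. The alkenes differ too: ethene bears nothing but hydrogens, while the other bears two methyl groups and a hydroxyl group. The rings of reacting atoms differ in size.

Look at the atoms at the ends of the changing bonds: one or more of the bonds that form or break in the first reaction end at a hydrogen atom, in the second reaction none does; both start from two molecules and end as one; the two are paired because their electronic barriers lie within 5.0 kcal/mol, their heavy atoms within three, they share no molecule and are not of one class.

Each barrier is counted from the separated molecules; all stand at ωB97M-V/def2-TZVP on geometries from B3LYP-D3(BJ)/def2-SVP in the gas phase. Temperature 298.15 K; zero-point and thermal terms from a frequency calculation at B3LYP-D3(BJ)/def2-SVP.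

From electronic energy to free energy, the first reaction's barrier in kcal/mol reads 45.8 (electronic energy), 44.2 (zero-point energy added), 43.4 (enthalpy), 55.3 (free energy, harmonic, 1 atm), 53.5 (free energy, low modes after Grimme, 1 M).

From electronic energy to free energy, the second reaction's barrier in kcal/mol reads 50.1 (electronic energy), 51.5 (zero-point energy added), 49.9 (enthalpy), 65.1 (free energy, harmonic, 1 atm), 63.2 (free energy, low modes after Grimme, 1 M).

From 1 atm to 1 M both free-energy barriers fall by 1.9 kcal/mol at 298.15 K (RT ln 24.46): in each reaction two molecules become one saddle point. The low modes' treatment after Grimme moves the first reaction's barrier by +0.1 and the second's by 0.0 kcal/mol in the last step, apart from the standard state.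

The second reaction's barrier is the higher in both: by 4.3 kcal/mol in electronic energy and by 9.7 kcal/mol in free energy (low modes after Grimme, 1 M), a gap wider by 5.4 kcal/mol. Step by step, the first reaction's barrier less the second's changes by -3.0 with zero-point energy, by +0.8 on the way to enthalpy, by -3.3 on the way to free energy and by +0.1 kcal/mol in the last step; a plus raises the first reaction's barrier against the second's. No other step moves the gap as far as the step to free energy does; in 42 of every 100 pairs of this kind (a hydrogen at the changing bonds in one reaction alone; both from two molecules to one) chosen as this one is, computed alike, in which one step leads at all, the same step leads; what the step to free energy gives, the step to enthalpy takes back in part. Going from enthalpy to free energy (harmonic, 1 atm) moves the second reaction's barrier by +15.2 and the first reaction's by +11.9 kcal/mol: the second reaction's step is the higher by 3.3 kcal/mol.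

The first reaction: translation +10.4, rotation +4.2, vibrations -2.7 kcal/mol: together the step of +11.9 kcal/mol from enthalpy to free energy (harmonic, 1 atm). The second reaction: translation +10.7, rotation +5.6, vibrations -1.1 kcal/mol: together the step of +15.2 kcal/mol from enthalpy to free energy (harmonic, 1 atm).

The gap between the two steps comes from the motion of whole molecules (translation and rotation), 1.7 kcal/mol, and, the same way, from the vibrations, 1.6 kcal/mol; the larger of the two differences comes from the motion of whole molecules in 82 of 100 pairs of this kind in which this step leads. The zero-point step is the lower where a hydrogen is among the atoms whose bonds form or break, as in 67 of 100 pairs of this kind; here every pair of the kind is counted, whichever step leads, and only the two zero-point steps are compared.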